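I start with what is drawn. In `CC(C)(C)[N+:9](=[CH2:6])[O-:2]` a tert-butyl group sits on N9. N9 also holds O2, with a formal negative charge, and C6, a bare methylene end with no substituent. N9 carries the formal positive charge. In `CC[C:5]#[CH:7]` the ethyl group sits on C5, and C7 is the terminal carbon with its one hydrogen.

I see a fork. Both ends of the three-atom unit C6, N9, O2 must bond to the two carbons of the triple bond, and this can happen in two orientations. One is the substituted carbon at carbon path, `CC(C)(C)[N+:9](=[CH2:6])[O-:2].CC[C:5]#[CH:7]>>CC[C:5]1=[CH:7][O:2][N:9](C(C)(C)C)[CH2:6]1`. There C6-C5 forms and O2-C7 forms, giving `CCC1=CON(C(C)(C)C)C1`. The other is the substituted carbon at oxygen path, `CC(C)(C)[N+:9](=[CH2:6])[O-:2].CC[C:5]#[CH:7]>>CC[C:5]1=[CH:7][CH2:6][N:9](C(C)(C)C)[O:2]1`. There C6-C7 forms and O2-C5 forms, giving `CC[C:5]1=[CH:7][CH2:6][N:9](C(C)(C)C)[O:2]1`. Each product has a five-membered ring, and in each C6-N9 drops to a single bond and C5-C7 drops to a double bond. The bonds made are the same in kind. What differs is which carbon goes to which end.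

Now I ask what one would expect from the structures alone. The forecaster reasoned that the ethyl group would raise the filled orbital of the alkyne and concentrate it on C7. The forecaster thought that the other molecule would react through an empty orbital concentrated on C6. Matching those large lobes would put C6 onto C7 and leave O2 to bond C5. The forecaster argued that bringing C5 toward C6 would push the ethyl group into the region around the tert-butyl group. It reasoned that the oxygen end would accommodate the ethyl group. The forecaster expected that the substituted carbon at oxygen path would have the lower barrier. The forecaster judged that neither molecule was strongly polarised, and it reasoned that this would bound the gap between the two barriers.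

The level is ωB97M-V/def2-TZVP//B3LYP-D3(BJ)/def2-SVP in the gas phase, the energies are given in electronic energy and a barrier is counted from the separated molecules, unless something else is named. Now the barriers: the blind forecast that the substituted carbon at oxygen path would have the lower barrier holds: the barrier in electronic energy above the separated molecules at ωB97M-V/def2-TZVP//B3LYP-D3(BJ)/def2-SVP in the gas phase on the substituted carbon at oxygen path, 12.8 kcal/mol, is lower than that on the substituted carbon at carbon path, 15.3 kcal/mol. The blind forecast of 2.5 kcal/mol for the gap by which the substituted carbon at oxygen path would lie below the other, both barriers taken in electronic energy above the separated molecules at ωB97M-V/def2-TZVP//B3LYP-D3(BJ)/def2-SVP in the gas phase, came out exactly right, which counts as a hit.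

I fix the two paths against each other. The barrier in electronic energy above the separated molecules at ωB97M-V/def2-TZVP//B3LYP-D3(BJ)/def2-SVP in the gas phase of the substituted carbon at carbon path lies 2.5 kcal/mol above that of the substituted carbon at oxygen path. The substituted carbon at oxygen path is favoured over the substituted carbon at carbon path, of the paths computed.

Next I go to the transition states. At each one the reacting atoms form a ring of five atoms. I need a measure of how far the new bonds have come. The bond orders are of Wiberg's kind, in the IAO basis and the charges are IAO charges, at B3LYP-D3(BJ)/def2-SVP.

I take the substituted carbon at carbon path, where C6 meets C5 and O2 meets C7. C6-C5 has made 36% of its change in bond order at the transition state of the substituted carbon at carbon path, and O2-C7 has made 29% of its change in bond order.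

Now the substituted carbon at oxygen path, where C6 meets C7 and O2 meets C5. C6-C7 has made 36% of its change in bond order at the transition state of the substituted carbon at oxygen path, and O2-C5 has made 27% of its change in bond order.

I place both saddle points on their paths. The transition state is early in both paths.

Charges come next, atom by atom, and I begin with the methylene end. The charge on C6 at the transition state of the substituted carbon at oxygen path, -0.19 e, and that at the transition state of the substituted carbon at carbon path, -0.19 e, are about the same. I move to the oxygen end. The charge on O2 at the transition state of the substituted carbon at carbon path, -0.43 e, is more positive than that at the transition state of the substituted carbon at oxygen path, -0.46 e.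

That leaves the two carbons of the triple bond. On the substituted carbon at carbon path I find -0.08 e on C5 at the transition state of the substituted carbon at carbon path and -0.17 e on C7. On the substituted carbon at oxygen path I find 0.03 e on C5 at the transition state of the substituted carbon at oxygen path and -0.29 e on C7.

I turn to the two products. The reaction energy in electronic energy between the separate, relaxed molecules of the two sides at ωB97M-V/def2-TZVP//B3LYP-D3(BJ)/def2-SVP in the gas phase on the substituted carbon at oxygen path, -51.2 kcal/mol, is lower than that on the substituted carbon at carbon path, -47.6 kcal/mol.

A final check on the barriers: the barrier in electronic energy above the separated molecules at B3LYP-D3(BJ)/def2-SVP in the gas phase on the substituted carbon at carbon path, 10.2 kcal/mol, is higher than that on the substituted carbon at oxygen path, 7.9 kcal/mol.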